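`C[N:8](C)[CH2:4][C:3](C)(C)[O:9]N>>C[N:8](C)[C:3](C)(C)[CH2:4][O:9]N` Of the oxygen of the aminooxy group and the nitrogen of the dimethylamino group, which atom is most negative, and which most positive, at the transition state of the three places? The molecule as drawn is a two-carbon chain: a methylene carbon bearing a dimethylamino group, joined to a quaternary carbon that bears two methyl groups and an aminooxy group. In the product the two groups have exchanged carbons. C3-N8 and C4-O9 form; C3-O9 and C4-N8 break, and the reacting atoms form a ring of four atoms at the transition state.

Reactant end of the path, transition state, product end: in that order, the labelled atoms' IAO charges, at B3LYP-D3(BJ)/def2-SVP, in e: C3 0.25, 0.21, 0.13; O9 -0.35, -0.68, -0.33; C4 -0.15, -0.07, -0.03; N8 -0.25, -0.15, -0.25. O9 is the oxygen that links the chain to the terminal amino group, and N8 is the nitrogen with two methyl groups; at the transition state O9 is more negative than at the reactant end of the path, by 0.33 e, and than at the product end, by 0.35 e; at the transition state N8 is more positive than at the reactant end of the path, by 0.10 e, and than at the product end, by 0.10 e. Taken together, the labelled atoms bear more charge, whatever its sign, at the transition state than at either end of the path.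

Again reactant end, transition state, product end of the path: the Wiberg orders (IAO basis, at B3LYP-D3(BJ)/def2-SVP) of the bonds that change: C3-N8 0.02, 0.60, 0.97; C4-O9 0.02, 0.19, 0.96; C3-O9 0.91, 0.09, 0.03; C4-N8 1.00, 0.67, 0.02. C3-O9 joins the oxygen to the carbon with two methyl groups, and C4-O9 joins the same oxygen to the methylene carbon; among the bonds that form or break the one furthest along at the transition state is C3-O9, which breaks, at 93% of its change in bond order; the one least far along is C4-O9, which forms, at 18%. C4-O9 and C4-N8 make up 33% and 29% of the stretching of the four forming and breaking bonds in the transition state's imaginary mode (698i cm-1): the largest shares. The Wiberg orders of an atom's own changing bonds, summed at the reactant end of the path, then at the transition state, then at the product end: O9 (C4-O9 and C3-O9): 0.93, 0.28, 0.99, with its lowest value at the transition state; N8 (C3-N8 and C4-N8): 1.02, 1.27, 0.99, with its highest value at the transition state. Lowest at the transition state, by 0.10 or more against both ends, in 95, neither lowest nor highest by that much in 5, highest in 0: that is how the sum of the orders of an atom's changing bonds stands in every 100 labelled atoms, in the steps computed for this set as this one was, that have two or more such bonds and are more negative at the transition state than at either end of the path; O9 is among the 95 with the lowest sum at the transition state. For this exchange of the dimethylamino and aminooxy groups between C3 and C4 the calculation gives a barrier of 82.4 kcal/mol in electronic energy above the minimum at the reactant end of the path at ωB97M-V/def2-TZVP//B3LYP-D3(BJ)/def2-SVP in the gas phase.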